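The question is what the four computed paths from the diene `C/[CH:9]=[CH:7]/[CH:6]=[CH:5]/CO` and the alkene `N#C[CH:8]=[CH2:3]` have in common, in what they differ, and how high the barrier on each of them stands.

All four paths start from these same two molecules, and each ends in a ring of six atoms. In the diene, C9 bears the methyl group and C5 bears the hydroxymethyl group. In the alkene, C8 bears the cyano group and C3 is the methylene end. Two new bonds form on every path, and the fork lies in which ends meet. On path 1 and path 2, C9-C3 and C5-C8 form, and the ring carbon with the cyano group stands beside the one with the hydroxymethyl group. On path 3 and path 4, C9-C8 and C5-C3 form, and the ring carbon with the cyano group stands beside the one with the methyl group. Each pairing of ends then comes in two shapes: path 1 and path 3 have an endo transition state, path 2 and path 4 an exo one, and at each of the four the reacting atoms form a ring of six atoms. In the same step on every path, C7-C6 rises to a double bond, and C9-C7, C6-C5 and C3-C8 drop to a single bond.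

Three things stay open. How far has each new bond come at each transition state? How high is each barrier? Which pairing of ends and which shape go with which barrier?

By bond order is meant the Wiberg bond order in the IAO basis, by charge the IAO charge, at B3LYP-D3(BJ)/def2-SVP. Likewise, barriers are counted from the separated molecules; unless something else is named they are given in electronic energy, in the gas phase, at ωB97M-V/def2-TZVP//B3LYP-D3(BJ)/def2-SVP.

Start with path 2, the exo route that joins C9 to C3. C9-C3 has made 44% of its change in bond order at the transition state of path 2, and C5-C8 has made 28% of its change in bond order. The calculation has C3 with a charge of -0.25 e and C8 with a charge of -0.21 e. This exo transition state comes with a 17.5 kcal/mol barrier in electronic energy above the separated molecules at ωB97M-V/def2-TZVP//B3LYP-D3(BJ)/def2-SVP in the gas phase on path 2.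

Path 1 makes the same two bonds through the endo shape. C9-C3 has made 46% of its change in bond order at the transition state of path 1, and C5-C8 has made 27% of its change in bond order. The optimised structure has C3 with a charge of -0.24 e and C8 with a charge of -0.22 e. This endo transition state comes with a 15.1 kcal/mol barrier in electronic energy above the separated molecules at ωB97M-V/def2-TZVP//B3LYP-D3(BJ)/def2-SVP in the gas phase on path 1.

Path 4 takes the other pairing of ends through the exo shape. C9-C8 has made 28% of its change in bond order at the transition state of path 4, and C5-C3 has made 45% of its change in bond order. Here the calculation places C8 with a charge of -0.22 e and C3 with a charge of -0.24 e. The exo route of this pairing comes with an 18.2 kcal/mol barrier in electronic energy above the separated molecules at ωB97M-V/def2-TZVP//B3LYP-D3(BJ)/def2-SVP in the gas phase on path 4.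

Path 3 makes those bonds through the endo shape. C9-C8 has made 27% of its change in bond order at the transition state of path 3, and C5-C3 has made 43% of its change in bond order. The optimised geometry carries C8 with a charge of -0.21 e and C3 with a charge of -0.24 e. The endo route of this pairing comes with an 18.8 kcal/mol barrier in electronic energy above the separated molecules at ωB97M-V/def2-TZVP//B3LYP-D3(BJ)/def2-SVP in the gas phase on path 3.

Now the two shapes of the pairing that joins C9 to C3. Path 1 is favoured over path 2, of the paths computed: going from path 2 to path 1 lowers the barrier in electronic energy above the separated molecules at ωB97M-V/def2-TZVP//B3LYP-D3(BJ)/def2-SVP in the gas phase by 2.4 kcal/mol, from 17.5 kcal/mol to 15.1 kcal/mol. The lowest barrier in electronic energy above the separated molecules at ωB97M-V/def2-TZVP//B3LYP-D3(BJ)/def2-SVP in the gas phase in the series is 15.1 kcal/mol, on path 1. The series spans a range of 3.7 kcal/mol between the lowest and the highest value of the barrier in electronic energy above the separated molecules at ωB97M-V/def2-TZVP//B3LYP-D3(BJ)/def2-SVP in the gas phase in the series.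

And the two shapes of the other pairing? The barrier in electronic energy above the separated molecules at ωB97M-V/def2-TZVP//B3LYP-D3(BJ)/def2-SVP in the gas phase on path 3, 18.8 kcal/mol, and that on path 4, 18.2 kcal/mol, are about the same. And path 4 beside path 2? The barrier in electronic energy above the separated molecules at ωB97M-V/def2-TZVP//B3LYP-D3(BJ)/def2-SVP in the gas phase on path 4, 18.2 kcal/mol, and that on path 2, 17.5 kcal/mol, are about the same.

Where do the transition states stand on the way from the molecules to the ring? The transition state is early in all four paths. Where do the two new bonds stand against each other on path 1 and path 4? At the transition state of path 1, C9-C3 is further along than C5-C8, and at the transition state of path 4, C9-C8 is less advanced than C5-C3.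

What of the overall energy change from the molecules to the ring? In rising order of the reaction energy in electronic energy between the separate, relaxed molecules of the two sides at ωB97M-V/def2-TZVP//B3LYP-D3(BJ)/def2-SVP in the gas phase: path 4, -47.4 kcal/mol, and path 2, -46.7 kcal/mol, and path 3, -46.5 kcal/mol, and path 1, -46.4 kcal/mol, about the same.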